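Begin with the groups, as drawn in the whole reaction: `C[C@@:6]1([CH:3]=O)[CH:1]=[CH:7][CH:5]=[C:8]1Cl>>C[C:6]1=[C:8](Cl)[CH:5]=[CH:7][C@H:1]1[CH:3]=O`. On the left stands a cyclopentadiene ring of five carbons, and C6 is its one saturated ring carbon. C6 carries a methyl group and a formyl group, whose carbon is C3, and it has no hydrogen. Its two ring neighbours are C1 and C8. C1 carries a hydrogen and C8 carries a chlorine. The other two ring carbons, C7 and C5, each carry a hydrogen. The ring double bonds are C1-C7 and C5-C8, joined through the single bond C7-C5. As drawn, from left to right, this step is a [1,5]-sigmatropic shift of an acyl group around a cyclopentadiene ring.

Follow the formyl group. The new bond C3-C1 forms at the ring carbon that carries the hydrogen, and the bond C3-C6 breaks at the carbon that carries the methyl group. C1 and C6 are ring neighbours, so the group moves by one ring position. It goes to C1, not to C8, the neighbour with the chlorine. Inside the formyl group, the carbon-oxygen double bond and the hydrogen on C3 stay as drawn.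

The ring bonds change as well. C6-C8 rises to a double bond and C7-C5 rises to a double bond, while C1-C7 drops to a single bond and C5-C8 drops to a single bond. That makes one bond formed, one broken and four changing order, all in the same step.

The product `C[C:6]1=[C:8](Cl)[CH:5]=[CH:7][C@H:1]1[CH:3]=O` again has a cyclopentadiene ring of five carbons, and both sides hold the same atoms, so the two are isomers. Now C1 is the saturated ring carbon, with its hydrogen and the formyl group on it. C6 keeps the methyl group and is doubly bonded to C8, which keeps the chlorine, so methyl and chlorine stand on the two ends of one double bond. C5 and C7 keep their hydrogens. C6 has four different groups on it in the reactant, and C1 has four in the product, so the stereocentre as drawn passes from C6 to C1.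

Energies are electronic, at B3LYP-D3(BJ)/def2-SVP in the gas phase, counted from the minimum at the reactant end of the path; how far a bond has come means the share made of its change in Wiberg bond order between the path's two ends. 14.0 kcal/mol is the barrier, -1.4 kcal/mol the reaction energy. At the saddle point C3-C1 measures 1.86 Å (bond order 0.46) and C3-C6 measures 1.85 Å (bond order 0.45). 49%: so far, on the mean, the two forming and breaking bonds have come at the saddle point; over 138 steps of the class, computed alike, the median is 50%, and the middle eight tenths run from 48% to 52%: this step lies at the lower edge of that span, within a point of its end. Cut in two at their median reaction energy, -1.4 kcal/mol, these steps part so: the half with the lower reaction energies has its saddle points at a median of 49%, the other half at 51%: in this class the bonds have come less far at the saddle points of the steps with the lower reaction energies; this step is of the half with the lower reaction energies. Three classes, computed alike and ordered by their median reaction energies, each with that median and, behind it, the median of how far the bonds have come at its saddle points: a 1,3-dipolar cycloaddition of a nitrile sulfide to a nitrile, 55 steps: -51.7 kcal/mol, 20%; a 1,3-dipolar cycloaddition of a diazo compound to a thiocarbonyl group, 49 steps: -23.1 kcal/mol, 31%; this step's class, 138 steps: -1.4 kcal/mol, 50%. Eight of ten or more of the steps of this step's class keep within 2 points of its median; allow for as much on a next step of the class; less far the lower that next step's reaction energy.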